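`CCC(=O)[N-:8][N+:2](C)=[CH2:1].COC[C:4]#[CH:9]`

What happens to the barrier of this cycloaddition when the group on C4 is ethyl in place of methoxymethyl?

Start with the drawn reaction of the methoxymethyl member: `CCC(=O)[N-:8][N+:2](C)=[CH2:1].COC[C:4]#[CH:9]>>CCC(=O)[N:8]1[N:2](C)[CH2:1][C:4](COC)=[CH:9]1`. In `CCC(=O)[N-:8][N+:2](C)=[CH2:1]`, C1 is the methylene end of the carbon-nitrogen double bond, N2 carries a methyl group, and N8, with the negative charge, carries the propionyl group. The alkyne `COC[C:4]#[CH:9]` has a hydrogen on C9 and the methoxymethyl group on C4. In the ethyl member the alkyne is `CC[C:4]#[CH:9]`, and the other molecule stays as it is. Two bonds form, C1-C4 and N8-C9. The group that varies therefore stands on an atom that gains a bond. Each version reaches C4 through a methylene; beyond it, one has an oxygen bearing a methyl group, the other a plain methyl group.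

From these structures the forecaster reasoned that the filled pi orbital of the alkyne would push charge into the empty orbital of the dipole, toward C1. A weak donor like ethyl should raise that filled orbital and should steady the positive character building at C4. The oxygen of methoxymethyl should withdraw density through the sigma framework and should lower the orbital. The forecaster expected the ethyl alkyne to have the lower barrier and the methoxymethyl alkyne to sit a little above it, with a gap just beyond the noise of one remote inductive change.

Unless the sentence names something else, read every energy as electronic energy at ωB97M-V/def2-TZVP on geometries from B3LYP-D3(BJ)/def2-SVP in the gas phase and every barrier as measured from the separated molecules. On the order of the two barriers, the blind forecast that the ethyl member would have the lower barrier does not hold: the barrier in electronic energy above the separated molecules at ωB97M-V/def2-TZVP//B3LYP-D3(BJ)/def2-SVP in the gas phase for the ethyl member, 14.7 kcal/mol, is higher than that for the methoxymethyl member, 12.5 kcal/mol. The blind forecast of 1.2 kcal/mol for the gap by which the ethyl member would lie below the other, both barriers taken in electronic energy above the separated molecules at ωB97M-V/def2-TZVP//B3LYP-D3(BJ)/def2-SVP in the gas phase, came out 3.4 kcal/mol too large. Side by side, the barrier in electronic energy above the separated molecules at ωB97M-V/def2-TZVP//B3LYP-D3(BJ)/def2-SVP in the gas phase of the ethyl member lies 2.2 kcal/mol above that of the methoxymethyl member.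

Now the transition states. The varied group stands on C4, and the bond to ask about next is C1-C4. C1-C4 at the transition state of the ethyl member, 2.26 Å, is shorter than that bond at the transition state of the methoxymethyl member, 2.30 Å. The other forming bond is N8-C9, on the terminal carbon of the alkyne. The bond orders are of Wiberg's kind, in the IAO basis, at B3LYP-D3(BJ)/def2-SVP. The two members are about the same in the N8-C9 distance, the mean share of their change in bond order that the two forming bonds have made and the synchronicity, all at the transition state. Setting the two forming bonds against each other, at the transition state of the methoxymethyl member, C1-C4 and N8-C9 are about equally far along. As for the place on the path, the transition state is early in both members.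

Where does the step end? The products are `CCC(=O)N1C=C(COC)CN1C` and `CCC(=O)N1C=C(CC)CN1C`. The reaction energy in electronic energy between the separate, relaxed molecules of the two sides at ωB97M-V/def2-TZVP//B3LYP-D3(BJ)/def2-SVP in the gas phase for the methoxymethyl member, -65.3 kcal/mol, is lower than that for the ethyl member, -62.9 kcal/mol. To see how much hangs on the method, compare one more pair of barriers. The barrier in electronic energy above the separated molecules at B3LYP-D3(BJ)/def2-SVP in the gas phase for the methoxymethyl member, 7.7 kcal/mol, is lower than that for the ethyl member, 9.8 kcal/mol.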